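Groups at the reacting atoms, straight off the drawing: `CC(C)(C)c1co[c:6]([N:4]=[N+:9]=[N-:1])[n:8]1>>CC(C)(C)c1co[c:6]2[n:4][n:9][n:1][n:8]12`. The step drawn here, read from left to right, is an azide-tetrazole ring closure. The reactant is an oxazole, a five-membered ring of three carbons, one oxygen and one nitrogen, with the azide chain N4, N9, N1 on C6, the ring carbon between the oxygen and N8. In that chain N9 carries the formal plus charge and the end atom N1 the formal minus charge. N8 has no substituent of its own: its ring neighbours are C6 and the carbon bearing the tert-butyl group. The product is a fused bicycle, in which a new five-membered ring of C6, N4, N9, N1 and N8 shares the C6-N8 edge with the oxazole, and its drawing has no formal charges. N8-N1 forms and closes that ring, which leaves N8 bonded to three ring atoms. C6-N4 rises to a double bond, and C6-N8 and N4-N9 each drop to a single bond. No structure was relaxed in a solvent model: each such model acts on the gas-phase geometries as they are; every barrier here is an electronic energy at B3LYP-D3(BJ)/def2-SVP; each barrier stands above the reactant at its lowest located minimum. In the gas phase this step's barrier is 28.6 kcal/mol; in a conductor-like polarizable continuum model of toluene it is 28.1 kcal/mol; that makes a shift of -0.5 kcal/mol. Across the 414 steps counted in this class, the shift of the barrier has -0.6 kcal/mol as its median and -0.9 kcal/mol to -0.2 kcal/mol as the span of eight in ten; this step, itself counted, lies within that span. Should a further step of the class come up, the barrier in the gas phase less 0.6 kcal/mol serves as the estimate of the one in the conductor-like model of toluene; that estimate has a margin of 0.4 kcal/mol, the span's greatest distance from the median; that margin is on the change of medium alone; the margin of this class is larger than half of its median shift (0.4 kcal/mol against 0.6 kcal/mol): in eight of ten counted steps the barrier shifts the same way, by -0.9 kcal/mol at one end and -0.2 kcal/mol at the other. On the present step 28.6 kcal/mol less 0.6 kcal/mol comes out at 28.0 kcal/mol, beside 28.1 kcal/mol computed in the conductor-like model of toluene, a distance of 0.1 kcal/mol, inside the margin; with nothing taken off the gap would be 0.5 kcal/mol.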